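`c1ccc([CH:2]=[N+:3]=[N-:1])cc1.c1coc(C[C:8]#[CH:5])n1`

The phenyl ring sits directly on the diazo carbon C2, the oxazole ring hangs by a methylene from the inner alkyne carbon C8, and C5 at the end of the alkyne carries one hydrogen: `c1ccc([CH:2]=[N+:3]=[N-:1])cc1.c1coc(C[C:8]#[CH:5])n1>>c1ccc([C@H:2]2[N:3]=[N:1][CH:5]=[C:8]2Cc2ncco2)cc1`. As drawn, from left to right, this step is a 1,3-dipolar cycloaddition of a diazo compound to an alkyne. Two bonds form, C2-C8 and N1-C5, while C2-N3 drops to a single bond and C5-C8 drops from a triple to a double bond. The product holds a ring of five atoms, with the phenyl ring on C2 and the oxazolylmethyl side chain on C8.

Two questions come straight from these structures: how high is the barrier, and how much energy comes out at the end? The forecaster assumed that the side chain on C8 would act as a spectator. It reasoned that conjugation with the phenyl group would raise the barrier. For the overall energy, the forecaster reasoned that two pi bonds would become two sigma bonds in a new ring, and that this should release energy. It judged that the product ring would pay back less than a true pyrazole ring would. It also thought the gain would be trimmed because the saturated C2 would lose its conjugation with the phenyl group.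

For the figures that follow, the level is ωB97M-V/def2-TZVP//B3LYP-D3(BJ)/def2-SVP in the gas phase, the energies are given in electronic energy and a barrier is counted from the separated molecules, unless something else is named. The climb to the saddle point comes out as a 13.4 kcal/mol barrier at ωB97M-V/def2-TZVP//B3LYP-D3(BJ)/def2-SVP in the gas phase, in electronic energy, above the separated molecules. The blind forecast of 14.0 kcal/mol for the barrier in electronic energy above the separated molecules at ωB97M-V/def2-TZVP//B3LYP-D3(BJ)/def2-SVP in the gas phase was 0.6 kcal/mol too high, which counts as a hit.

That figure is the bare electronic energy, and other kinds of energy can be quoted for the same saddle point. Zero-point energy is the energy of vibration that every molecule keeps even in its lowest state. With it included, the step shows a 14.7 kcal/mol barrier at ωB97M-V/def2-TZVP//B3LYP-D3(BJ)/def2-SVP in the gas phase, in electronic energy with zero-point energy, above the separated molecules. Enthalpy is next, with a 14.2 kcal/mol barrier at ωB97M-V/def2-TZVP//B3LYP-D3(BJ)/def2-SVP in the gas phase, in enthalpy, above the separated molecules. Free energy is the next kind, and here the step shows a 27.8 kcal/mol barrier at ωB97M-V/def2-TZVP//B3LYP-D3(BJ)/def2-SVP in the gas phase, in free energy (harmonic, 1 atm), above the separated molecules. Treating the low modes after Grimme gives a 28.8 kcal/mol barrier at ωB97M-V/def2-TZVP//B3LYP-D3(BJ)/def2-SVP in the gas phase, in free energy (low modes after Grimme, 1 atm), above the separated molecules. A change of standard state brings a 25.9 kcal/mol barrier at ωB97M-V/def2-TZVP//B3LYP-D3(BJ)/def2-SVP in the gas phase, in free energy (harmonic, 1 M), above the separated molecules, and with the Grimme treatment a 26.9 kcal/mol barrier at ωB97M-V/def2-TZVP//B3LYP-D3(BJ)/def2-SVP in the gas phase, in free energy (low modes after Grimme, 1 M), above the separated molecules.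

So far every figure starts from the separated molecules. The two partners also form a complex, and the step from there shows a 20.2 kcal/mol barrier at ωB97M-V/def2-TZVP//B3LYP-D3(BJ)/def2-SVP in the gas phase, in electronic energy, above the complex of the two partners. The same starting point carries a 22.2 kcal/mol barrier at ωB97M-V/def2-TZVP//B3LYP-D3(BJ)/def2-SVP in the gas phase, in free energy (low modes after Grimme, 1 atm), above the complex of the two partners.

That leaves the far end of the step, the product. The step ends with a reaction energy of -55.9 kcal/mol at ωB97M-V/def2-TZVP//B3LYP-D3(BJ)/def2-SVP in the gas phase, in electronic energy, between the separate, relaxed molecules of the two sides. The blind forecast of -38.0 kcal/mol for the reaction energy in electronic energy between the separate, relaxed molecules of the two sides at ωB97M-V/def2-TZVP//B3LYP-D3(BJ)/def2-SVP in the gas phase was 17.9 kcal/mol too high. The path shows a reaction energy of -49.0 kcal/mol at ωB97M-V/def2-TZVP//B3LYP-D3(BJ)/def2-SVP in the gas phase, in electronic energy, between the minima at the two ends of the path. The same path shows a reaction energy of -44.0 kcal/mol at B3LYP-D3(BJ)/def2-SVP in the gas phase, in electronic energy, between the minima at the two ends of the path.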